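`C[C@@H:8]1[CH:9]=[C:2](C(F)(F)F)[CH2:4][C:6]1=[O:5]>>C/[CH:8]=[CH:9]/[C:2](C(F)(F)F)=[CH2:4].[C-:6]#[O+:5]`

`C[C@@H:8]1[CH:9]=[C:2](Br)[CH2:4][C:6]1=[O:5]>>C/[CH:8]=[CH:9]/[C:2](Br)=[CH2:4].[C-:6]#[O+:5]`

The pair shown is made of two reactions of a single class: from left to right as drawn, a cheletropic loss of carbon monoxide from a cyclic ketone to a diene each time.

One swap separates the two: the trifluoromethyl member has a trifluoromethyl group on C2, and the bromo member has a bromo group on that atom. Left-hand side, each member: one molecule, a five-membered cyclic ketone with a double bond in the ring. Right-hand side, each member: two molecules, an open-chain diene and carbon monoxide. The labels run alike in both members, so one account does for the bonds. C8-C6 breaks and C4-C6 breaks; C6 and O5 are the carbon monoxide of the right-hand side. C8-C9 rises to a double bond and C2-C4 rises to a double bond, while C9-C2 drops to a single bond. C6-O5, a double bond on the left-hand side, is drawn as a triple bond on the right-hand side, with a formal negative charge on C6 and a formal positive charge on O5. The changed group sits on C2 on both sides, so it stands on an atom whose bonds change. On the left-hand side C2 has no bond to C6 or C8; on the right-hand side C2 is an inner carbon of the diene, next to the methylene end C4.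

At neither level is a structure relaxed again: reactants and products stand as optimised at B3LYP-D3(BJ)/def2-SVP; the four reaction energies are electronic energies, computed for the gas phase; lower means further towards the negative; at 1.0 kcal/mol or less apart, two reaction energies are too close to call; for both members the reaction energy is taken between the separate, relaxed molecules of the two sides, right-hand side less left-hand side.

At B3LYP/def2-SVP the reaction energy of the trifluoromethyl member is 24.7 kcal/mol and that of the bromo member 23.0 kcal/mol; the difference comes to 1.7 kcal/mol, and the lower value belongs to the bromo member.

Taken at B3LYP-D3(BJ)/def2-SVP, the reaction energy is 28.5 kcal/mol in the trifluoromethyl member's case and 26.9 kcal/mol in the bromo member's: a difference of 1.6 kcal/mol, and the bromo member lies lower.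

On paper, the bromo member's reaction forwards and the trifluoromethyl member's backwards add up to an exchange, whose energy is the bromo member's reaction energy less the trifluoromethyl member's.

The shifts from B3LYP/def2-SVP to B3LYP-D3(BJ)/def2-SVP are +3.8 kcal/mol (the trifluoromethyl member) and +3.9 kcal/mol (the bromo member); the difference between the two changes by 0.1 kcal/mol, from -1.7 kcal/mol to -1.6 kcal/mol.

From 264 reactions of this class 320 pairs were formed and counted: the median sizes are 3.9 kcal/mol for the shift of a reaction energy and 0.2 kcal/mol for the change of a difference; in eight pairs out of ten the change stays at 0.4 kcal/mol or less; ranking is possible at B3LYP/def2-SVP for 192 pairs: at B3LYP-D3(BJ)/def2-SVP the ranking comes out the same in 178, opposite in none, too close to call in 14; this pair is part of that count.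

Given a further pair from this class, take the difference as it stands at B3LYP/def2-SVP and use that value at B3LYP-D3(BJ)/def2-SVP: eight pairs out of ten stay within 0.4 kcal/mol; the ranking is kept in 178 of 192 ranked pairs; one reaction energy alone shifts by 3.9 kcal/mol in the median, at least double the 0.2 kcal/mol of a difference; what is measured is the change of level, not the error of either level.

For this pair the rule is off by 0.1 kcal/mol, a miss within the 0.4 kcal/mol that covers eight pairs in ten; the bromo member stays the lower member, at B3LYP/def2-SVP and at B3LYP-D3(BJ)/def2-SVP.

How often such an estimate holds was counted on some computed cases of the class; for further cases it may hold less often.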